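On seeing `C/[CH:3]=[CH:9]\O.C/[CH:8]=[N:2]/[CH3:7]>>C[CH2:3][CH:9](O)[CH:8](C)[N:2]=[CH2:7]`, the forecaster thought of an ene-type reaction. Partner A is `C/[CH:8]=[N:2]/[CH3:7]`, which bears N2, H7, C7 and C8, and partner B is `C/[CH:3]=[CH:9]\O`, which bears C3 and C9. What can be read off the drawings alone? C7-H7 breaks and H7-C3 forms, and C8-C9 forms as a new bond. C7-N2 rises to a double bond, while C8-N2 and C9-C3 each drop to a single bond. The reacting atoms form a ring of six: C7, H7, C3, C9, C8 and N2. What remains to be known is how much the step costs, where the hydrogen sits in that ring, and how far each bond has come.

What could be argued about the cost from the structures alone? The forecaster reasoned that both partial bonds to the migrating hydrogen would be present at once. It judged the electronic pairing of the partners to be less than ideal. The forecaster judged C3 to be the nucleophilic carbon of partner B, and it reasoned that C9 would still have to make the bond to C8. The hydroxyl group should support positive character at C9. The nitrogen lone pair should help to loosen C7-H7. The forecaster judged neither effect strong enough to make the step easy. It expected a barrier in the range of simple ene reactions between unactivated partners, somewhat moderated by the polar groups.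

And the look of the transition state? The forecaster expected a clearly exothermic step, which should push the transition state toward the reactant side. It reasoned that the hydrogen in an ene reaction would tend to sit roughly midway, with the breaking bond slightly shorter than the forming one. It concluded that the transition state would be central.

How many stages lie between the two ends of the path? The path runs in one stage, and the transition state has a single imaginary frequency of 1294i cm-1. Which atoms carry that motion? Of the stretching of the three forming and breaking bonds in the imaginary mode, H7-C3 makes up 54%, and of the stretching of the three forming and breaking bonds in the imaginary mode, C7-H7 makes up 45%. Of the stretching of the three forming and breaking bonds in the imaginary mode, C8-C9 makes up 1%.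

The climb itself needs a reference before it can be stated. Energies are given in electronic energy at B3LYP-D3(BJ)/def2-SVP in the gas phase, unless something else is named, and a barrier is counted from the separated molecules. The calculation gives a barrier of 29.3 kcal/mol in electronic energy above the separated molecules at B3LYP-D3(BJ)/def2-SVP in the gas phase. The blind forecast of 37.0 kcal/mol for the barrier in electronic energy above the separated molecules at B3LYP-D3(BJ)/def2-SVP in the gas phase came out 7.7 kcal/mol too high.

What do the partners pay to reach their shapes? The electronic distortion energy of partner B at B3LYP-D3(BJ)/def2-SVP in the gas phase, 20.1 kcal/mol, is smaller than that of partner A, 34.1 kcal/mol. Between the two distorted partners the calculation finds an electronic interaction energy of -25.0 kcal/mol between the two distorted partners at the transition state at B3LYP-D3(BJ)/def2-SVP in the gas phase.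

The geometry has to answer the next question: where is the hydrogen? On the side of partner A, the optimised structures have a C7-H7 distance of 1.10 Å at the reactant end of the path and then a C7-H7 distance of 1.34 Å at the transition state. The forecast of 1.32 Å for C7-H7 came out 0.02 Å too short, which counts as a hit. On the receiving carbon, the path ends with an H7-C3 distance of 1.10 Å at the product end of the path, and the optimised saddle structure has an H7-C3 distance of 1.41 Å at the transition state. The forecast of 1.48 Å for H7-C3 came out 0.07 Å too long, which counts as a hit. The new carbon-carbon bond comes next, with a C8-C9 distance of 2.14 Å and a C8-C9 distance of 1.55 Å at the product end of the path.

Lengths need a companion measure. The charges are IAO charges and the bond orders are of Wiberg's kind, in the IAO basis. For the bond that H7 is leaving, the calculation has a bond order of 0.50 for C7-H7 at the transition state. What of the two bonds being made? The bond order of H7-C3 at the transition state, 0.43, and that of C8-C9, 0.41, are about the same. The three remaining bonds of the ring stand at a bond order of 1.34 for C7-N2 at the transition state, a bond order of 1.48 for C8-N2 and a bond order of 1.35 for C9-C3.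

What charge does the travelling hydrogen carry? The calculation has H7 with a charge of 0.15 e at the reactant end of the path and H7 with a charge of 0.13 e at the transition state. And the carbon it comes from? Here the path has C7 with a charge of -0.27 e at the reactant end of the path and C7 with a charge of -0.22 e at the transition state.

That leaves the question of position: how far has each bond come? C7-H7 has made 47% of its change in bond order, and H7-C3 has made 45% of its change in bond order. C8-C9 has made 42% of its change in bond order, and on average the three forming and breaking bonds stand at 45% of their change in bond order. The blind forecast that the transition state would be central holds: the saddle point is central. For steps much like this one the more reliable ωB97M-V/def2-TZVP puts the barrier about 9 kcal/mol higher than B3LYP-D3(BJ)/def2-SVP does, which would make it about 38 kcal/mol for this step.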